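Which groups sit on the reacting atoms? In `C/[CH:3]=[CH:9]\[CH2:2][O:5][CH:6]=[CH2:1]` the oxygen O5 links a vinyl group, C6 and C1, to an allyl chain, C2, C9 and C3. C3 carries a methyl group, drawn cis to C2 across the double bond. C1 is an unsubstituted methylene end.

What must change to reach `C[C@@H:3]([CH2:1][CH:6]=[O:5])[CH:9]=[CH2:2]`? C1-C3 forms and O5-C2 breaks. C6-O5 rises to a double bond, and so does C2-C9. C1-C6 drops to a single bond, and so does C9-C3. The six reacting atoms form a ring at the transition state, in a chair shape.

How high would one guess the climb to be? The forecaster reasoned that the cis methyl group would have to stand pseudoaxial in the chair and should cost something. It thought that the same methyl group would also steady a developing positive character at C3. The forecaster concluded that the two effects would roughly offset, so that the barrier should lie close to that of the unsubstituted parent ether. For the reaction energy, the forecaster argued that trading an alkene double bond for a stronger carbonyl double bond should release energy. It expected a small cost from the new terminal alkene carrying fewer substituents than the one consumed.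

A convention comes before any energy: what follows is electronic energy at ωB97M-V/def2-TZVP on geometries from B3LYP-D3(BJ)/def2-SVP in the gas phase wherever nothing else is named, with each barrier counted from the reactant at its lowest located minimum. The calculation gives a barrier of 33.7 kcal/mol in electronic energy above the reactant at its lowest located minimum at ωB97M-V/def2-TZVP//B3LYP-D3(BJ)/def2-SVP in the gas phase. On the height of the climb, the blind forecast of 29.0 kcal/mol for the barrier in electronic energy above the reactant at its lowest located minimum at ωB97M-V/def2-TZVP//B3LYP-D3(BJ)/def2-SVP in the gas phase came out 4.7 kcal/mol too low. On the balance between the two sides, the blind forecast of -18.0 kcal/mol for the reaction energy in electronic energy between the separate, relaxed molecules of the two sides at ωB97M-V/def2-TZVP//B3LYP-D3(BJ)/def2-SVP in the gas phase came out 1.2 kcal/mol too low, which counts as a hit.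

What does the kind of energy do to this number? According to the calculation, going from electronic energy to electronic energy with zero-point energy lowers the barrier, counted from the reactant at its lowest located minimum, by 1.2 kcal/mol. The enthalpy of activation is the electronic climb corrected for zero-point and thermal energy of the saddle point and the reactant. For it, going from electronic energy to enthalpy lowers the barrier, counted from the reactant at its lowest located minimum, by 1.8 kcal/mol. With the harmonic free energy, going from electronic energy to free energy (harmonic, 1 atm) moves the barrier, counted from the reactant at its lowest located minimum, by 0.3 kcal/mol, which counts as about the same. Treating the low modes separately, the calculation gives a barrier of 33.4 kcal/mol in free energy (low modes after Grimme, 1 atm) above the reactant at its lowest located minimum at ωB97M-V/def2-TZVP//B3LYP-D3(BJ)/def2-SVP in the gas phase. At the other standard state it gives a barrier of 33.4 kcal/mol in free energy (low modes after Grimme, 1 M) above the reactant at its lowest located minimum at ωB97M-V/def2-TZVP//B3LYP-D3(BJ)/def2-SVP in the gas phase.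

What do other levels give? The calculation finds that on this one geometry the barrier in electronic energy above the reactant at its lowest located minimum in the gas phase comes to 28.5 kcal/mol at B3LYP-D3(BJ)/def2-SVP, 35.3 kcal/mol at ωB97X-D/def2-SVP, 34.2 kcal/mol at ωB97X-D/def2-TZVP and 33.7 kcal/mol at ωB97M-V/def2-TZVP. Against the geometry's own level, going from B3LYP-D3(BJ)/def2-SVP to ωB97X-D/def2-SVP//B3LYP-D3(BJ)/def2-SVP, in electronic energy in the gas phase, raises the barrier by 6.8 kcal/mol. With the other basis set, going from B3LYP-D3(BJ)/def2-SVP to ωB97X-D/def2-TZVP//B3LYP-D3(BJ)/def2-SVP, in electronic energy in the gas phase, raises the barrier by 5.7 kcal/mol.

What does a surrounding medium do? In the first continuum, going from the gas phase to a conductor-like polarizable continuum model of toluene at B3LYP-D3(BJ)/def2-SVP, in electronic energy, moves the barrier by 0.7 kcal/mol, which counts as about the same. In the second, going from the gas phase to a conductor-like polarizable continuum model of acetonitrile at B3LYP-D3(BJ)/def2-SVP, in electronic energy, lowers the barrier by 1.4 kcal/mol.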